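Let us begin with what the forecaster had in front of it: the structures, the bonds that change, the medium and the question asked. It had no number from the calculation. On the board goes the step as drawn: `[c:6]1([c:4](Cl)c[c:5]([c:12]([cH:9]1)[O:11][CH2:8][CH:2]=[CH2:10])Cl)Cn1c(n(C)c2ccccc12)=O>>C1[C:4](Cl)=[C:6](Cn2c(n(C)c3c2cccc3)=O)[C@@H:9]([C:12](=[O:11])[C:5]=1Cl)[CH2:10][CH:2]=[CH2:8]`. The change drawn is a Claisen shift of an allyl aryl ether.

Let us read the drawing together. In the reactant, O11 ties the ring carbon C12 to the allyl chain, which runs C8, C2, C10. C9 is the ring neighbour of C12 and carries hydrogen. C6, the next ring carbon, carries the methylene link to the two-ring urea unit, and C5 and C4 each carry a chlorine. Across the arrow, C10-C9 forms and C8-O11 breaks. In the product, O11-C12 becomes double, C2-C8 turns into a double bond, and C10-C2 falls to a single bond. C9 now carries hydrogen and the allyl chain, and the benzene ring is gone.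

The forecaster reasoned that giving up the benzene ring would make this step cost energy. It thought C9 would pyramidalise easily because it carried only hydrogen. The forecaster judged that the group on C6 would add only slightly to the barrier because it could rotate away. It judged that the chlorines would change the barrier only a little. The forecaster concluded that the barrier would stay close to that of the parent ether.

For the geometry, the forecaster pictured a somewhat dissociative transition state. It reasoned that the weak allylic carbon-oxygen bond would break ahead of bond making, and that the forming bond would have to disrupt the ring. It expected C10-C9 to be slightly longer than C8-O11 at the saddle point.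

Now we turn to the calculation. OrbMol v2 (a neural network potential) gave energies and structures. Barriers count from the minimum at the start of the path, as gas-phase electronic energy, except where stated.

How high is the climb? The calculation gives a barrier that comes to 36.2 kcal/mol. The blind forecast of 37.0 kcal/mol for the barrier came out 0.8 kcal/mol too high. The product side comes with a reaction energy that comes to 9.3 kcal/mol between the minima at either end. The barrier is that of a single starting conformer.

Next we look inside the saddle point. GFN2-xTB gave the bond orders, of Wiberg's kind. Around the ring, the computation returns a C12-C9 bond order of 1.19 at the saddle point, a C9-C6 bond order of 1.23 and a C12-C5 bond order of 1.15. Two further ring-side bonds carry an O11-C12 bond order of 1.46 and a C6-C4 bond order of 1.51. The allyl chain shows a C2-C8 bond order of 1.49 and a C10-C2 bond order of 1.45. The two bonds drawn as forming and breaking carry a C10-C9 bond order of 0.36 and a C8-O11 bond order of 0.31.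

Now the lengths. For the breaking bond we write down C8-O11 at 1.44 Å at the path's start and C8-O11 at 2.07 Å at the transition state. The guess of 2.18 Å for C8-O11 lay 0.11 Å too long. Beside it on the board goes the new bond, with C10-C9 at 1.56 Å in the path's last minimum and C10-C9 at 2.14 Å in the transition state. The guess of 2.32 Å for C10-C9 turned out 0.18 Å too long. The potential imitates ωB97M-V in def2-TZVPD. A fit to DFT on related steps lowered the energy of the saddle point by three tenths of a kcal/mol.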